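A cycloaddition, the forecaster thought on seeing the two structures. I write them down before I go on: partner A is `[CH2:4]=[CH:3][C:6](=[CH2:8])OC(C)=O`, which bears C3, C4, C6 and C8, and partner B is `[CH2:7]=[C:9](Cl)C=O`, which bears C7 and C9. The whole change is `CC(=O)O[C:6]([CH:3]=[CH2:4])=[CH2:8].O=C[C:9](Cl)=[CH2:7]>>CC(=O)O[C:6]1=[CH:3][CH2:4][C@@:9](Cl)(C=O)[CH2:7][CH2:8]1`.

What must happen I can read from the drawing. C4-C9 forms. C8-C7 forms. A six-membered carbocycle results. C9 carries both the chlorine and the aldehyde group. C7 is a plain methylene end. C6 carries the acetoxy group.

Now the forecast, step by step. The forecaster reasoned that the acetoxy oxygen on C6 pushes electron density into the four-carbon chain. It reasoned that the aldehyde and the chlorine on C9 make C7 the electrophilic end. From that pairing it expected a strongly uneven closing of the two bonds in one step. The forecaster argued that C4-C9 ends at the more substituted carbon, so that bond should be the longer and less developed one. C8-C7, at the unsubstituted end, should be the shorter one. The forecaster judged the reaction strongly exothermic and the electronic match good, so the saddle point should come early. The barrier, it thought, should sit somewhat above that of a plain acrolein case, since chlorine sits at the carbon that becomes quaternary.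

I turn to the calculation and start with geometry. The reacting atoms form a ring of six atoms at the saddle point, exo, with the aldehyde's carbonyl group s-cis to the reacting double bond beside it. I take the bond to the quaternary carbon. The optimised saddle point has C4-C9 measuring 2.77 Å at the transition state. On this distance, the forecast of 2.62 Å for C4-C9 is 0.15 Å shorter than the calculated value and counts as a hit. Next the bond at the methylene end. Here I find C8-C7 measuring 1.98 Å. The forecast of 2.10 Å for C8-C7 is 0.12 Å longer than the calculated value and counts as a hit.

How far have the two bonds come? I need a convention: by bond order is meant the Wiberg bond order in the IAO basis, by charge the IAO charge, at B3LYP-D3(BJ)/def2-SVP. With that settled, C4-C9 has made 16% of its change in bond order at the transition state, and C8-C7 has made 51% of its change in bond order. One more line on this: on average the two forming bonds stand at 33% of their change in bond order. As for where the saddle point lies on the path, the blind forecast that the transition state would be early holds: this is an early transition state.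

How do the two molecules meet in orbital terms? I note that the gap from the HOMO of partner B to the LUMO of partner A at B3LYP-D3(BJ)/def2-SVP, 6.4 eV, is larger than the gap from the HOMO of partner A to the LUMO of partner B at B3LYP-D3(BJ)/def2-SVP, 4.1 eV.

Energy comes now. A word on what I count: unless something else is named, an energy here is an electronic energy at ωB97M-V/def2-TZVP on geometries from B3LYP-D3(BJ)/def2-SVP in the gas phase, and a barrier is counted from the separated molecules. I look at the cost of bending each molecule into shape. In the calculation, the 17.0 kcal/mol of electronic energy to distort partner A, the 9.8 kcal/mol of electronic energy to distort partner B and the electronic interaction energy of -20.2 kcal/mol between them add up to the barrier of 6.6 kcal/mol in electronic energy above the separated molecules at B3LYP-D3(BJ)/def2-SVP in the gas phase. Then the end of the path, where I get a reaction energy of -49.5 kcal/mol in electronic energy between the separate, relaxed molecules of the two sides at ωB97M-V/def2-TZVP//B3LYP-D3(BJ)/def2-SVP in the gas phase. And the climb itself comes out as a barrier of 14.8 kcal/mol in electronic energy above the separated molecules at ωB97M-V/def2-TZVP//B3LYP-D3(BJ)/def2-SVP in the gas phase. For that height, the blind forecast of 12.5 kcal/mol for the barrier in electronic energy above the separated molecules at ωB97M-V/def2-TZVP//B3LYP-D3(BJ)/def2-SVP in the gas phase lies 2.3 kcal/mol under the calculated value.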